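Start with the five-membered ring of `[O:3]=[c:9]1cc(F)o[nH:4]1` and see what sits around the reacting atoms. C9 carries the oxygen O3 outside the ring, and its ring neighbour N4 bears the hydrogen H4. N4 is also joined to the ring oxygen. The fluorine stands on the ring carbon next to that oxygen, and this carbon is separated from C9 by one further ring carbon. Here is the step as drawn: `Fc1c[c:9](=[O:3])[nH:4]o1.[OH2:6]>>Fc1c[c:9]([OH:3])[n:4]o1.[OH2:6]`.

As drawn, from left to right, this step is a tautomerisation by a 1,3-proton shift over one relay molecule. Partner A is `[O:3]=[c:9]1cc(F)o[nH:4]1`, which bears O3, N4, H4 and C9, and partner B is `[OH2:6]`, which bears O6 and H6.

Which bonds must change? H4 moves from N4 to O6, so H4-N4 breaks and H4-O6 forms. H6 moves from O6 to O3, so O6-H6 breaks and O3-H6 forms. In the drawn product, C9-O3 drops to a single bond and C9-N4 gains double-bond character.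

Does the path stop at an intermediate on the way? The path runs in one stage.

So what does the saddle point look like? The optimised structure has 1.14 Å for H4-O6 and 1.53 Å for O3-H6 and 1.38 Å for H4-N4 and 1.05 Å for O6-H6 at the transition state. Now compare the ends of the path. The two bonds that break start with H4-N4 measuring 1.03 Å at the reactant end of the path and O6-H6 measuring 0.98 Å. The two new bonds finish with H4-O6 measuring 0.97 Å at the product end of the path and O3-H6 measuring 1.00 Å.

How far has each bond come? Bond orders are Wiberg bond orders in the IAO basis and charges are IAO charges, at B3LYP-D3(BJ)/ma-def2-SVP (with p functions on hydrogen). Take H4 to begin with: H4-O6 stands at 56% of its change in bond order at the transition state, and H4-N4 stands at 54% of its change in bond order. Now take H6: O3-H6 stands at 24% of its change in bond order, and O6-H6 stands at 26% of its change in bond order. Along the path O3-H6 and O6-H6 change together. Compare the two new bonds with each other, and you find that the bond order of H4-O6 at the transition state, 0.49, is larger than that of O3-H6, 0.23. At the transition state, H4-N4 is further along than O3-H6. Where does the saddle point lie between the two ends? On average the four forming and breaking bonds stand at 40% of their change in bond order at the transition state, and the transition state is early. The step has a synchronicity of 0.75 at the transition state.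

Which partner gives electrons? Partner B has given up 0.20 e of charge at the transition state, and partner A has taken up 0.20 e of charge at the transition state. Follow O6 on partner B, and you have O6 with a charge of -0.76 e at the reactant end of the path and O6 with a charge of -0.57 e at the transition state.

Now you can turn to the energies. Unless the sentence names something else, read every energy as electronic energy with zero-point energy at ωB97M-V/def2-TZVP on geometries from B3LYP-D3(BJ)/ma-def2-SVP (with p functions on hydrogen) in a conductor-like polarizable continuum model of water and every barrier as measured from the separated molecules; the geometries were optimised in that medium too. How high is the climb? The calculation gives a barrier that comes to 10.0 kcal/mol above the separated molecules, in electronic energy with zero-point energy at ωB97M-V/def2-TZVP//B3LYP-D3(BJ)/ma-def2-SVP (with p functions on hydrogen) in a conductor-like polarizable continuum model of water.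

What does it cost to bend each partner into shape, and what comes back from their contact? The 46.0 kcal/mol of electronic energy to distort partner A, the 4.1 kcal/mol of electronic energy to distort partner B and the electronic interaction energy of -40.4 kcal/mol between them add up to the barrier of 9.7 kcal/mol in electronic energy above the separated molecules at B3LYP-D3(BJ)/ma-def2-SVP (with p functions on hydrogen) in a conductor-like polarizable continuum model of water.

Finally, where does the step end? The two sides are separated by a -0.3 kcal/mol reaction energy between the separate, relaxed molecules of the two sides, in electronic energy with zero-point energy at ωB97M-V/def2-TZVP//B3LYP-D3(BJ)/ma-def2-SVP (with p functions on hydrogen) in a conductor-like polarizable continuum model of water.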